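Student: If I only have the two drawn structures, how close can a forecast of this nitrogen shift come to what the calculation gives?

Tutor: Let us begin with what the forecaster could see. The reactant is `C[C:3](C)=[N:2][C:8](=[O:7])[N:9](C)O` and the product is `C[C:3](C)([N:2]=[C:8]=[O:7])[N:9](C)O`. In the reactant, N9 carries a methyl group and a hydroxy group and is bonded to the carbonyl carbon C8. C8 is bonded to N2, and N2 is doubly bonded to C3, which bears two methyl groups. In the product, N9 sits on C3, and N2, C8 and O7 make up an isocyanate group. So N9-C3 forms and N9-C8 breaks. Alongside this, C3-N2 drops to a single bond and C8-N2 rises to a double bond. The four atoms N9, C8, N2 and C3 make up the ring of the transition state.

Now the reasoning of the forecaster. On the barrier, the forecaster reasoned that a shift through a four-membered ring should be costly, since the migrating nitrogen would have to keep partial bonding to both carbons at once with poor orbital overlap, and since the conjugated reactant would have to be twisted out of planarity. Against that, the forecaster expected the lone pair on the nitrogen to be reasonably available for attack on the imine carbon, and expected the developing isocyanate to be a good leaving fragment. The guess for the barrier was therefore placed above what typical polar additions need and below an uncatalysed hydrocarbon shift of the same type.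

On the geometry, the forecaster expected the nitrogen to stand about midway between the two carbons, with both distances stretched to comparable values. The breaking bond was expected to be somewhat shorter than the forming one, on the argument that the bond to the carbonyl carbon is stronger and partly amide-like. The transition state was called central.

Then comes the calculation, done at B3LYP-D3(BJ)/def2-SVP in the gas phase. Look at the geometry of the saddle point, which has N9-C3 at 2.01 Å and N9-C8 at 1.54 Å at the transition state. For reference, the bond that breaks starts from an N9-C8 distance of 1.36 Å at the reactant end of the path, and the bond that forms ends at an N9-C3 distance of 1.48 Å at the product end of the path. The bond orders speak to the same two bonds: the Wiberg bond order (IAO basis) of N9-C3 at the transition state, 0.43, is smaller than that of N9-C8, 0.80. Measured as progress, N9-C3 has come 42% of the way from its reactant to its product Wiberg bond order at the transition state, and N9-C8 has come 35% of the way from its reactant to its product Wiberg bond order. This level gives a mean progress of 39% over the two forming and breaking bonds (by Wiberg bond order). The rest of the ring has C3-N2 with a Wiberg bond order (IAO basis) of 1.26 and C8-N2 with a Wiberg bond order (IAO basis) of 1.40.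

For the energy, this level gives a barrier of 38.3 kcal/mol in electronic energy above the minimum at the reactant end of the path, and the step as a whole has a reaction energy of 4.3 kcal/mol in electronic energy.

Now the verdicts, guess by guess. On the energy, the forecast of 36.0 kcal/mol for the barrier in electronic energy came out 2.3 kcal/mol too low. On the forming bond, the blind forecast of 2.05 Å for N9-C3 at the transition state came out 0.04 Å too long, which counts as a hit. On the breaking bond, the forecast of 1.85 Å for N9-C8 came out 0.31 Å too long. On the position along the path, the blind forecast that the transition state would be central does not hold: this is an early transition state.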